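`CC(=O)[C:4]1([N+:6](=[O:3])[O-:1])CCCCC[CH2:2]1>>CC(=O)[C:4]1=[CH:2]CCCCC1.[N:6](=[O:3])[OH:1]`

`COC[C:4]1([N+:6](=[O:3])[O-:1])CCCCC[CH2:2]1>>COC[C:4]1=[CH:2]CCCCC1.[N:6](=[O:3])[OH:1]`

As drawn, from left to right, either reaction is a five-centre loss of nitrous acid from a nitroalkane.

The single change between the two structures is the group on C4: an acetyl group in the acetyl member, a methoxymethyl group in the methoxymethyl member. Each reactant is a seven-membered carbon ring in which one ring carbon bears a nitro group as well as the varied group. That ring carbon is C4. It is bonded to N6, which has a formal positive charge, a double bond to O3 and a single bond to O1, and O1 has a formal negative charge. C2 is the ring carbon next to C4 and carries H2. In both reactions H2-O1 forms, H2-C2 and C4-N6 break, and C2-C4 rises to a double bond. The varied group sits directly on C4, the atom at which C4-N6 breaks and one end of the new double bond. In the acetyl member, C4 is bonded to a carbonyl carbon that carries a methyl group. In the methoxymethyl member, C4 is bonded to a methylene carbon that carries a methoxy group. Each reaction gives nitrous acid, `[O:3]=[N:6][OH:1]`, with the former H2 on O1, and a cycloheptene with the varied group on C4: `CC(=O)C1=CCCCCC1` from the acetyl member, `COCC1=CCCCCC1` from the methoxymethyl member.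

At 1.0 kcal/mol or less a gap counts as too close to call; one set of geometries, from the gas phase, serves both media; the two barriers have the same kind of zero: the reactant at its lowest located minimum; electronic energy and the level B3LYP-D3(BJ)/def2-SVP apply to every barrier here. The barriers in the gas phase are 38.5 kcal/mol for the acetyl member and 44.4 kcal/mol for the methoxymethyl member, a gap of 5.9 kcal/mol with the acetyl member as the lower. In a conductor-like polarizable continuum model of acetonitrile the calculation gives 37.6 kcal/mol for the acetyl member and 43.9 kcal/mol for the methoxymethyl member; the gap is 6.3 kcal/mol, and the lower barrier is the acetyl member's. With the change of medium the acetyl member's barrier moves by -0.9 kcal/mol and the methoxymethyl member's by -0.5 kcal/mol: the gap (the methoxymethyl member's barrier less the acetyl member's) goes from +5.9 kcal/mol to +6.3 kcal/mol and so moves by 0.4 kcal/mol. For the 88 pairs counted in this class, which 93 reactions make up, a single barrier moves by a median of 0.4 kcal/mol, the gap of a pair by a median of 0.5 kcal/mol, signs left aside; eight of ten gaps stay within 1.0 kcal/mol; where the gap is called in the gas phase, in 46 pairs, the order holds in the conductor-like model of acetonitrile in 40, turns in none and is too close to call in 6; this pair is among those counted. If a further pair of this class is in question, the estimate of the gap in the conductor-like model of acetonitrile is the gap in the gas phase, to within 1.0 kcal/mol in eight cases of ten; a barrier's own median move, 0.4 kcal/mol, does not exceed a gap's 0.5 kcal/mol; these numbers leave aside how near the continuum model comes to the truth. This pair's gap moves by 0.4 kcal/mol, within the allowance of 1.0 kcal/mol; the acetyl member has the lower barrier in the gas phase and in the conductor-like model of acetonitrile alike: the order holds.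

How often such an estimate holds was counted on some computed cases of the class; for further cases it may hold less often.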